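A: Start from the drawing, `O=CNC[C@H:8]([OH:3])[CH3:6]`. C8 is the carbinol carbon. It bears the hydrogen H8, the hydroxyl oxygen O3, the methyl carbon C6 and the methylene group that leads on to the formamide nitrogen.

B: And the products?

A: `O=CNC[C-:8]=[OH+:3]` and methane, `[CH4:6]`. The methyl group leaves C8 and takes H8 along. C6-C8 breaks, C8-H8 breaks, C6-H8 forms. C8 stays behind with two substituents, the methylene group and O3, and is drawn with a negative formal charge against a positive one on O3.

B: The formamide end is the same on both sides of the arrow?

A: Yes, as drawn it is a spectator.

B: What shape does the saddle point take?

A: C6, H8 and C8 form a three-membered ring of reacting atoms there. O3 lies outside that ring, attached to C8.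

B: Where were the geometries found?

A: The saddle point and the minima on both sides were optimised at B3LYP-D3(BJ)/def2-SVP. Every other level is a single point on those structures.

B: Then state the convention.

A: For the energies, what follows is electronic energy at B3LYP-D3(BJ)/def2-SVP in the gas phase wherever nothing else is named, with each barrier counted from the minimum at the reactant end of the path.

B: How does the height of this saddle point differ once the level is changed? Take the same basis set to begin with.

A: There, in electronic energy in the gas phase, the change from B3LYP-D3(BJ)/def2-SVP to B3LYP/def2-SVP//B3LYP-D3(BJ)/def2-SVP moves the barrier, counted from the minimum at the reactant end of the path, by 0.2 kcal/mol, which counts as about the same.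

B: Now the two levels with the other basis set.

A: For one of them, in electronic energy in the gas phase, the change from B3LYP-D3(BJ)/def2-SVP to M06-2X/def2-TZVP//B3LYP-D3(BJ)/def2-SVP raises the barrier, counted from the minimum at the reactant end of the path, by 6.4 kcal/mol.

B: And for the other?

A: Here, in electronic energy in the gas phase, the change from B3LYP-D3(BJ)/def2-SVP to ωB97M-V/def2-TZVP//B3LYP-D3(BJ)/def2-SVP raises the barrier, counted from the minimum at the reactant end of the path, by 5.2 kcal/mol.

B: How high is the barrier itself, in that order of levels?

A: With the saddle point and the minima on both sides kept as optimised at B3LYP-D3(BJ)/def2-SVP, the barrier in electronic energy above the minimum at the reactant end of the path in the gas phase comes to 83.9 kcal/mol at B3LYP-D3(BJ)/def2-SVP, 83.7 kcal/mol at B3LYP/def2-SVP, 90.3 kcal/mol at M06-2X/def2-TZVP and 89.1 kcal/mol at ωB97M-V/def2-TZVP.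

B: And what lies between the two ends of the path? Begin with the level of the geometries.

A: The calculation finds a reaction energy in electronic energy between the minima at the two ends of the path at B3LYP-D3(BJ)/def2-SVP in the gas phase that comes to 61.1 kcal/mol.

B: The single points?

A: On the same structures comes a reaction energy in electronic energy between the minima at the two ends of the path at B3LYP/def2-SVP//B3LYP-D3(BJ)/def2-SVP in the gas phase that comes to 58.8 kcal/mol.

B: Go on.

A: Next stands a reaction energy in electronic energy between the minima at the two ends of the path at M06-2X/def2-TZVP//B3LYP-D3(BJ)/def2-SVP in the gas phase that comes to 62.0 kcal/mol.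

B: And the remaining level?

A: It yields a reaction energy in electronic energy between the minima at the two ends of the path at ωB97M-V/def2-TZVP//B3LYP-D3(BJ)/def2-SVP in the gas phase that comes to 59.2 kcal/mol.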